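What could the forecaster see? It saw the structures, the bonds that change, the level and the medium. It saw no number of the calculation: no distance, no bond order, no energy. So the sceptic's first task is to set down what anyone can read from the drawing. As drawn, the step reads `[CH2:1]=[S+:9][O-:5].C[C:8](C)=[CH:6]C(F)(F)F>>C[C:8]1(C)[O:5][S:9][CH2:1][C@@H:6]1C(F)(F)F`.

As drawn, from left to right, this step is a 1,3-dipolar cycloaddition of a sulfine (a thiocarbonyl oxide) to an alkene.

Partner A is `[CH2:1]=[S+:9][O-:5]`, which bears C1, O5 and S9, and partner B is `C[C:8](C)=[CH:6]C(F)(F)F`, which bears C6 and C8. In partner A, S9 stands between C1 and O5, with a formal positive charge on sulfur and a formal negative charge on oxygen. In partner B, C8 bears two methyl groups and C6 bears the trifluoromethyl group. The bonds C1-C6 and O5-C8 form, and a five-membered ring of C1, C6, C8, O5 and S9 closes.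

What can be inferred from that drawing alone? The forecaster reasoned that C1 would act as the electron-rich end of partner A, probably mistakenly, since in a sulfine that end is normally the oxygen. It argued that O5 would close onto the alkene carbon best able to tolerate positive character, and that C8 with its two methyl groups would be that carbon. The forecaster judged C6 to be electron-poor because of the trifluoromethyl group (probably a mistake, since C8 should be the more electron-poor alkene carbon), and it inferred that C1 would make for C6. The forecaster expected C1-C6 to run ahead of O5-C8 at the transition state. It judged that a small reactive sulfine and an electron-poor alkene should hold the barrier down, and that the methyl groups on C8 should help. The forecaster concluded that one bond advanced and the other still long would make the transition state central.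

Each of those claims needs its own test, and the geometry comes first. The path in the calculation is the exo one. The path runs in one stage.

How far apart do C1 and C6 stand at the saddle point? The optimised structure has C1-C6 measuring 2.24 Å at the transition state. The forecast of 2.15 Å for C1-C6 came out 0.09 Å too short, which counts as a hit.

And O5-C8, the other new bond? At that same point the calculation finds O5-C8 measuring 2.26 Å. The forecast of 2.40 Å for O5-C8 came out 0.14 Å too long, which counts as a hit.

A distance needs a scale. What do these two bonds measure once the ring stands? The product end has C1-C6 measuring 1.53 Å at the product end of the path and O5-C8 measuring 1.45 Å.

Distances still leave open how much bonding exists across those gaps, and a second measure is needed. The bond orders are of Wiberg's kind, in the IAO basis and the charges are IAO charges, at B3LYP-D3(BJ)/def2-SVP. The saddle point carries a bond order of 0.37 for C1-C6 at the transition state and a bond order of 0.26 for O5-C8.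

What of the bonds already present in the partners? The same structure shows a bond order of 1.38 for C1-S9, a bond order of 1.46 for C6-C8 and a bond order of 1.15 for S9-O5.

A bond order alone has no scale either: what share of the whole change does it stand for? C1-C6 stands at 37% of its change in bond order, and O5-C8 stands at 28% of its change in bond order. On average the two forming bonds stand at 33% of their change in bond order. The blind forecast that the transition state would be central does not hold: the transition state is early.

Has any charge passed between the molecules by then? Partner B has given up 0.09 e of charge at the transition state, and partner A has taken up 0.09 e of charge at the transition state. Which pair of frontier orbitals stands closer? The gap from the HOMO of partner A to the LUMO of partner B at B3LYP-D3(BJ)/def2-SVP, 6.7 eV, is larger than the gap from the HOMO of partner B to the LUMO of partner A at B3LYP-D3(BJ)/def2-SVP, 5.2 eV.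

Energies remain, and they need a convention before they can mean anything. The level is ωB97M-V/def2-TZVP//B3LYP-D3(BJ)/def2-SVP in the gas phase and the energies are given in electronic energy with zero-point energy, unless something else is named; a barrier is counted from the complex of the two partners. Does the step pay for itself? The closing of the ring comes with a reaction energy in electronic energy with zero-point energy between the minima at the two ends of the path at ωB97M-V/def2-TZVP//B3LYP-D3(BJ)/def2-SVP in the gas phase that comes to -28.3 kcal/mol.

How much hangs on the surrounding medium? Going from the gas phase to the SMD (solvation model based on density) continuum model of toluene at B3LYP-D3(BJ)/def2-SVP, in electronic energy, raises the barrier, counted from the separated molecules, by 1.1 kcal/mol. Going from the gas phase to the SMD (solvation model based on density) continuum model of acetonitrile at B3LYP-D3(BJ)/def2-SVP, in electronic energy, raises the barrier, counted from the separated molecules, by 1.9 kcal/mol.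

The last question is the height of the climb itself, and a sceptic asks it of several methods on the same structures. Keeping the structures of the saddle point and of the minima on both sides as B3LYP-D3(BJ)/def2-SVP gave them, the barrier in electronic energy with zero-point energy above the complex of the two partners in the gas phase is 16.3 kcal/mol at B3LYP-D3(BJ)/def2-SVP, 16.2 kcal/mol at B3LYP-D3(BJ)/6-31G(d), 15.5 kcal/mol at PBE0-D3(BJ)/def2-SVP, 20.2 kcal/mol at ωB97X-D/def2-SVP and 23.4 kcal/mol at ωB97M-V/def2-TZVP. The blind forecast of 17.0 kcal/mol for the barrier in electronic energy with zero-point energy above the complex of the two partners at ωB97M-V/def2-TZVP//B3LYP-D3(BJ)/def2-SVP in the gas phase came out 6.4 kcal/mol too low.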